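`C[Si](C)(C)O[C@H:3]1[C:7](C)=[C:4](C)[C:6]1=O`

Notes to self on a ring opening. C3 carries one hydrogen and the trimethylsilyloxy group, and it is a stereocentre as drawn. Its ring neighbours are C6, the carbonyl carbon, and C7, which carries a methyl group. C7 is double-bonded to C4, which carries the other methyl group and closes the ring through its bond to C6. So the reactant is a four-membered ring holding a ketone and an alkene, and the oxygen substituent stands on the one saturated ring carbon, right next to the carbonyl.

The step as drawn: `C[Si](C)(C)O[C@H:3]1[C:7](C)=[C:4](C)[C:6]1=O>>C[Si](C)(C)O/[CH:3]=[C:7](/C)[C:4](C)=[C:6]=O`

Now atom by atom. C6-C3 breaks, and the ring is gone. This is the one bond that breaks, and no new bond forms between atoms that were apart. C6 keeps its oxygen and its link to C4. C6-C4 rises to a double bond, which makes C6 the central carbon of a ketene, double-bonded on both sides. At the other end of the chain, C7-C3 rises to a double bond. C4-C7 drops to a single bond. The alkene has therefore shifted by one position along the carbon chain, and the open product is a ketene joined through a single bond to a new alkene. Both methyl groups stay where they were, on C4 and C7. The stereocentre at C3 is gone in the product, and C3 is now an alkene carbon bearing the hydrogen and the silyl ether oxygen. The product is drawn as one alkene isomer, with that oxygen and C4 on the same side of the C7-C3 double bond.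

No structure was relaxed in a solvent: each number there rests on single points at the gas-phase geometries and is set against the gas phase; energies are electronic, at B3LYP-D3(BJ)/def2-SVP, the barrier counted from the minimum at the reactant end of the path; 0.5 kcal/mol or less counts as about the same.

For this ring opening the calculation finds a barrier of 36.9 kcal/mol in the gas phase.

C3 keeps its hydrogen and its oxygen throughout the step.

Acetonitrile raises the barrier by 0.6 kcal/mol in the conductor-like model and raises it by 1.0 kcal/mol in SMD.

Toluene raises the barrier by 0.4 kcal/mol in the conductor-like model and raises it by 0.9 kcal/mol in SMD: the first counts as about the same as in the gas phase.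

Acetonitrile and toluene leave the barrier about where the other does, 0.2 kcal/mol apart, both in the conductor-like model.

The charges are IAO charges.

The labelled atoms are C3, the ring carbon with the oxygen substituent, C7 and C4, the two alkene carbons with methyl groups, and C6, the carbonyl carbon; C6-C3 breaks, C6-C4 and C7-C3 rise to double bonds, and C4-C7 drops to a single bond.

At the transition state the labelled atoms bear about as much charge, signs aside, as at the reactant end of the path.

Take 100 steps computed alike whose labelled atoms bear about as much charge, signs aside, at the transition state: acetonitrile in the conductor-like model lowers the barrier in 48 of them, leaves it about the same in 35 and raises it in 17; this step is among the 17 with the higher barrier; in SMD acetonitrile raises this step's barrier.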